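Study note on the groups around the reacting atoms, drawing in hand, `CC(C)[C-:4]([N+:1]#[C:8]C)[C:6](C)=[O:9]>>CC(C)[c:4]1[n:1][c:8](C)[o:9][c:6]1C`: C8 carries a methyl group, C6 carries a methyl group, and C4 carries an isopropyl group. As drawn, from left to right, this step is a ring closure of a C-acyl nitrile ylide to an oxazole. The reactant is an open chain. N1 stands between C4 and C8, with a triple bond to C8, and it bears the formal positive charge. C4 bears the formal negative charge and is joined directly to C6, the carbonyl carbon of the acetyl group, whose oxygen is O9. The product `CC(C)[c:4]1[n:1][c:8](C)[o:9][c:6]1C` is a five-membered ring of C4, N1, C8, O9 and C6, with no formal charge on any atom; N1 and O9 are both bonded to C8 there. The one new bond is C8-O9, and it closes the ring. C6-O9 drops to a single bond. C4-C6 rises to a double bond. C8-N1 drops to a double bond. As its zero a barrier has the reactant at its lowest located minimum; a solvent model enters by single points alone, on the geometries optimised in the gas phase; all barriers rest on electronic energies from B3LYP-D3(BJ)/def2-SVP. This step's barrier is 4.5 kcal/mol in the gas phase and 5.0 kcal/mol in a conductor-like polarizable continuum model of toluene: the change of medium shifts the barrier by +0.5 kcal/mol. Among the steps counted for the class, 38 in all, eight of ten shifts lie from +0.3 kcal/mol to +0.9 kcal/mol, around a median of +0.6 kcal/mol; this step is one of the counted; it lies within that span. When a further step of the class is taken up, its barrier in the gas phase plus 0.6 kcal/mol stands for the one in the conductor-like model of toluene, the margin being 0.3 kcal/mol (so far does the span reach from its median); such a margin leaves the continuum model's own error aside. This step's barrier by the rule is 4.5 kcal/mol plus 0.6 kcal/mol, which is 5.1 kcal/mol; computed in the conductor-like model of toluene, the barrier is 5.0 kcal/mol, so that 0.1 kcal/mol lies between the two, inside the margin; the barrier in the gas phase, left as it is, lies 0.5 kcal/mol from the value computed in the conductor-like model of toluene.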